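Start with the groups on the reacting atoms in `C[Si:3](C)(C)[CH2:1][C:4](c1ccc(C#N)cc1)=[O:5]>>C[Si:3](C)(C)[O:5][C:4](c1ccc(C#N)cc1)=[CH2:1]`: Si3 carries three methyl groups and is bonded to C1, C1 is a methylene carbon joined to C4, and C4 carries O5 as its carbonyl oxygen and a benzene ring with a cyano group para to the point of attachment. The step drawn here, read from left to right, is a 1,3-shift of a silyl group from carbon to oxygen.

The molecule on the left is an aryl ketone with the silicon on the carbon next to the carbonyl. The molecule on the right, `[CH2:1]=[C:4]([O:5][Si:3](C)(C)C)c1ccc(C#N)cc1`, is a silyl enol ether, and it is an isomer of the ketone: both sides have the same atoms, joined differently, and neither side carries a formal charge. On the product side Si3-O5 forms, the one new bond. Si3-C1 breaks, the one bond of the reactant that is gone. Silicon passes from C1 to O5, and its three methyl groups go with it. C1-C4 rises to a double bond, and C4-O5 drops to a single bond. On the right, O5 has two single bonds, one to Si3 and one to C4, where on the left it has a double bond to C4 alone. C1 ends as a terminal methylene with two hydrogens. C4 becomes an alkene carbon, and its two substituents are the aryl ring and O5.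

The energies are electronic, in the gas phase; only the level of the energy changes: the geometries are those of B3LYP-D3(BJ)/def2-SVP; by reaction energy is meant the difference between the reactant and the product, each at its lowest located minimum. The reaction energy of this step is -7.6 kcal/mol at B3LYP-D3(BJ)/def2-SVP, -9.9 kcal/mol at ωB97M-V/def2-TZVP: a shift of -2.3 kcal/mol. For this class (203 counted steps), the median shift is -1.8 kcal/mol, with eight of ten between -2.6 kcal/mol and -0.4 kcal/mol; this step is among those counted and lies inside that span. On a further step of the class, the class's rule gives its reaction energy at ωB97M-V/def2-TZVP as the one at B3LYP-D3(BJ)/def2-SVP less 1.8 kcal/mol, usually to within 1.4 kcal/mol, as far as that span reaches from the median; it is the shift's spread that the margin measures: how near either level comes to the true value is another matter. Applied to this step, the rule turns -7.6 kcal/mol into -9.4 kcal/mol (less 1.8 kcal/mol); the value computed at ωB97M-V/def2-TZVP is -9.9 kcal/mol; 0.5 kcal/mol apart, inside the margin.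

How often such an estimate holds was counted on some computed cases of the class; for further cases it may hold less often.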